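Two bonds have to be made in `[CH:4]#[N+:6][O-:2].C[C@@H](Br)[CH:5]=[O:8]>>C[C@@H](Br)[C@@H:5]1[O:2][N:6]=[CH:4][O:8]1`: C4-O8 and O2-C5. Nothing is broken outright in the drawing. O8-C5 drops to a single bond, and C4-N6, a triple bond on the left, drops to a double bond. The five atoms C4, N6, O2, C5 and O8 end up in one ring, and the carbon that bears the bromine stays outside it as a substituent on C5.

The step drawn here, read from left to right, is a 1,3-dipolar cycloaddition of a nitrile oxide to a carbonyl group.

What is meant by the barrier of this step? The transition state is one structure, yet its height depends on the kind of energy used and on the point from which it is counted. How high is it in the plainest count?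

Here the level is ωB97M-V/def2-TZVP//B3LYP-D3(BJ)/def2-SVP in the gas phase, energies are told in electronic energy and a barrier is measured from the separated molecules, save where something else is named. The calculation gives a 13.4 kcal/mol barrier above the separated molecules, in electronic energy at ωB97M-V/def2-TZVP//B3LYP-D3(BJ)/def2-SVP in the gas phase.

What becomes of that number once the vibrations of the molecules enter? Zero-point energy is the vibrational energy that every molecule retains even in its lowest vibrational state. Counted with that term, the step carries a 15.2 kcal/mol barrier above the separated molecules, in electronic energy with zero-point energy at ωB97M-V/def2-TZVP//B3LYP-D3(BJ)/def2-SVP in the gas phase. With enthalpy, the step has a 14.1 kcal/mol barrier above the separated molecules, in enthalpy at ωB97M-V/def2-TZVP//B3LYP-D3(BJ)/def2-SVP in the gas phase.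

And with free energy, where the treatment of the low modes and the standard state both enter? The harmonic treatment yields a 26.3 kcal/mol barrier above the separated molecules, in free energy (harmonic, 1 atm) at ωB97M-V/def2-TZVP//B3LYP-D3(BJ)/def2-SVP in the gas phase. The low modes after Grimme give a 26.7 kcal/mol barrier above the separated molecules, in free energy (low modes after Grimme, 1 atm) at ωB97M-V/def2-TZVP//B3LYP-D3(BJ)/def2-SVP in the gas phase. The other standard state appears in a 24.4 kcal/mol barrier above the separated molecules, in free energy (harmonic, 1 M) at ωB97M-V/def2-TZVP//B3LYP-D3(BJ)/def2-SVP in the gas phase. Both changes at once lead to a 24.8 kcal/mol barrier above the separated molecules, in free energy (low modes after Grimme, 1 M) at ωB97M-V/def2-TZVP//B3LYP-D3(BJ)/def2-SVP in the gas phase.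

From where is the barrier counted? All the numbers so far start from the separated molecules. The two partners also form a complex at the reactant end of the path, and that minimum is a starting point of its own. Counted from there, the calculation finds a 19.0 kcal/mol barrier above the complex of the two partners, in electronic energy at ωB97M-V/def2-TZVP//B3LYP-D3(BJ)/def2-SVP in the gas phase. From that same complex, the step has a 21.8 kcal/mol barrier above the complex of the two partners, in free energy (low modes after Grimme, 1 M) at ωB97M-V/def2-TZVP//B3LYP-D3(BJ)/def2-SVP in the gas phase.

How far apart do the two zeros lie? Counted from the complex of the two partners the barrier in electronic energy at B3LYP-D3(BJ)/def2-SVP in the gas phase is 6.7 kcal/mol higher than counted from the separated molecules. Keep basis-set superposition in mind: with a double-zeta basis, partners that sit close use each other's basis functions, so the complex and the saddle point both come out a few kcal/mol too low relative to the separated molecules.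

Where does the step lead?

The step ends with a -34.7 kcal/mol reaction energy between the minima at the two ends of the path, in electronic energy at ωB97M-V/def2-TZVP//B3LYP-D3(BJ)/def2-SVP in the gas phase.

The same path shows a -26.2 kcal/mol reaction energy between the minima at the two ends of the path, in electronic energy at B3LYP-D3(BJ)/def2-SVP in the gas phase.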